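A: Read the drawing first: `N#C[C:8](=[CH2:7])[CH-:9][N+:1]#[C:3]C(F)F>>N#C[C:8]1=[CH:9][N:1]=[C:3](C(F)F)[CH2:7]1`. A cyano group sits on C8, a difluoromethyl group sits on C3, and C7 is a bare methylene end. C9 carries one hydrogen and the formal negative charge, N1 the formal positive charge.

B: Which bonds have to change?

A: C3-C7 forms, and no bond is drawn as breaking. C3 and C7 are the two ends of the open chain, so a ring of five atoms closes, with C8, C9 and N1 as its other members. C8-C7 drops to a single bond and C9-C8 rises to a double bond. C3-N1 is drawn triple on the left and double on the right.

B: What is the step, then?

A: The step drawn here, read from left to right, is a 1,5-electrocyclisation of a C-vinyl nitrile ylide.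

B: Two things stay open. Does the ring close in a single passage, or through an intermediate? And how long is the new bond at the saddle point?

A: The path runs in one stage. The optimised structure has C3-C7 at 2.45 Å at the transition state, and next comes C3-C7 at 1.50 Å at the product end of the path. For what comes next, by bond order is meant the Wiberg bond order in the IAO basis, by charge the IAO charge, at B3LYP-D3(BJ)/def2-SVP.

B: How far has the new bond come, then?

A: C3-C7 stands at 23% of its change in bond order at the transition state, with a C3-C7 bond order of 0.30. The saddle point is early.

B: And the bonds of the chain, including C9-N1, which is drawn single on both sides?

A: At the transition state the carbon chain shows a C9-C8 bond order of 1.24 at the transition state and a C8-C7 bond order of 1.54. Around N1 the structure has a C3-N1 bond order of 1.91 and a C9-N1 bond order of 1.45.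

B: Which end of the new bond changes in charge on the way to the saddle point?

A: The calculation starts with C3 with a charge of -0.05 e at the reactant end of the path and arrives at C3 with a charge of 0.02 e at the transition state. The other end has C7 with a charge of -0.25 e at the reactant end of the path and C7 with a charge of -0.28 e at the transition state.

B: How high is the climb to that point?

A: Unless something else is named, barriers are counted from the reactant at its lowest located minimum and given in free energy (low modes after Grimme, 1 M), in the gas phase, at ωB97M-V/def2-TZVP//B3LYP-D3(BJ)/def2-SVP. The climb comes out as an 11.1 kcal/mol barrier at ωB97M-V/def2-TZVP//B3LYP-D3(BJ)/def2-SVP in the gas phase, in free energy (low modes after Grimme, 1 M), above the reactant at its lowest located minimum.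

B: And where does the step end?

A: The computed path ends with a -50.7 kcal/mol reaction energy at ωB97M-V/def2-TZVP//B3LYP-D3(BJ)/def2-SVP in the gas phase, in free energy (low modes after Grimme, 1 M), between the reactant and the product, each at its lowest located minimum.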